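`C[CH:8]=[N+:1]=[N-:3].C[C:2](C1CC1)=[S:9]`

The ring to read here has five atoms, C8, N1, N3, C2 and S9, and the bonds change inside it: `C[CH:8]=[N+:1]=[N-:3].C[C:2](C1CC1)=[S:9]>>C[C@H:8]1[N:1]=[N:3][C@:2](C)(C2CC2)[S:9]1`. The step drawn here, read from left to right, is a 1,3-dipolar cycloaddition of a diazo compound to a thiocarbonyl group. On the left stand two separate molecules. The diazo compound `C[CH:8]=[N+:1]=[N-:3]` is a chain of C8, N1 and N3, with a positive formal charge on N1 and a negative one on N3. C8 carries a methyl group and a hydrogen. The thiocarbonyl partner `C[C:2](=[S:9])C1CC1` has C2 double-bonded to S9, and C2 carries a methyl group and a cyclopropyl group. On the right stands one molecule, `C[C@H:8]1[N:1]=[N:3][C@:2](C)(C2CC2)[S:9]1`, a five-membered ring holding one sulfur, two nitrogens and two carbons. Nothing is split off: every atom of the two molecules stands in the one product. Two new bonds appear. C8-S9 forms between the carbon end of the diazo compound and the sulfur, and N3-C2 forms between its terminal nitrogen and the thiocarbonyl carbon. Two double bonds are given up: C8-N1 drops to a single bond, and S9-C2 drops to a single bond. Neither nitrogen carries a formal charge in the product. C8 and C2 each bear four different groups there, and the product is drawn with a defined configuration at both. Throughout this class two molecules become one; the two reaction energies told here are taken between the separate, relaxed molecules of the two sides, as the product side's energy less the reactant side's; everything here is at B3LYP-D3(BJ)/def2-SVP in the gas phase, the geometries and harmonic frequencies too; 298.15 K, every species an ideal gas at 1 atm. This step's reaction energy: -29.5 kcal/mol in electronic energy, -11.6 kcal/mol in free energy; the correction is +17.9 kcal/mol. The entropy term alone comes to +15.3 kcal/mol: the product is one molecule where two moved and turned freely, and that motion is now vibration; the remaining +2.6 kcal/mol of the correction comes from zero-point energy and thermal enthalpy. Whatever the class, over 22,021 computed steps in which two molecules become one, the largest with 28 non-hydrogen atoms, the correction has a median of +18.1 kcal/mol, and four in five lie between +16.1 kcal/mol and +19.7 kcal/mol; so a step of no known class is estimated by its electronic reaction energy plus 18.1 kcal/mol, with 2.0 kcal/mol as the margin. The margin is too narrow for some kinds of joining, though, whose correction is only about 15 kcal/mol. Counting this class alone, 71 steps give a median correction of +17.6 kcal/mol, four in five between +16.5 kcal/mol and +18.5 kcal/mol; this step lies inside that range. With the class known, add 17.6 kcal/mol to a further step's electronic reaction energy to get the one in free energy, with a margin of 1.1 kcal/mol (how far that range reaches from its median); such a margin covers the correction alone and says nothing of how accurate either reaction energy is. This step by the coarser rule: -11.4 kcal/mol, against -11.6 kcal/mol from the calculation, a gap of 0.2 kcal/mol, inside that rule's margin of 2.0 kcal/mol. By the class's rule the estimate is -29.5 kcal/mol plus 17.6 kcal/mol, or -11.9 kcal/mol: a gap of 0.3 kcal/mol to the computed -11.6 kcal/mol, inside that rule's margin of 1.1 kcal/mol; on this step the rule by the count of molecules is the closer of the two.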